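`O=C1C[N:9]2[CH2:4][CH2:8][C@@H:2]12`

The ring to watch is the four-membered one drawn through N9, C4, C8 and C2, here within the whole reaction: `O=C1C[N:9]2[CH2:4][CH2:8][C@@H:2]12>>[CH2:4]=[CH2:8].O=C1C[N:9]=[CH:2]1`. A class here gathers steps in which the same bonds change; in this step a carbon-carbon bond breaks, a carbon-nitrogen bond breaks, a carbon-carbon single bond becomes a double bond and a carbon-nitrogen single bond becomes a double bond; its fellow members are steps that start from one molecule, from two public data sets, recomputed here. The class takes in which changing bonds share an atom and leaves out all else in a structure; in size the members go up to 9 non-hydrogen atoms.

Note to self on the reactant: it is one neutral molecule, a bicycle of two four-membered rings that share the N9-C2 bond. The other ring runs from N9 through an unlabelled methylene to a ketone carbon and on to C2. N9 is a tertiary amine nitrogen with three carbon neighbours: C2, C4 and that methylene. C2 is the ring-fusion carbon; it carries one hydrogen, has the ketone carbon as a neighbour, and is a stereocentre as drawn. C4 and C8 are methylenes, each with two hydrogens, bonded to each other.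

Now the changes, all in the same step. C8-C2 breaks. N9-C4 breaks. C4-C8 rises to a double bond, and N9-C2 rises to a double bond. That makes two products. One is ethene, `[CH2:4]=[CH2:8]`, built from C4 and C8 as its two methylene ends. The other is `O=C1[CH:2]=[N:9]C1`, a four-membered cyclic imine with the ketone on the ring. C2 has one hydrogen and carries no stereo mark in this product. N9 now bears two carbon neighbours, with the new double bond going to C2.

In this class one molecule passes through the saddle point; its barriers here are measured from the minimum at the reactant end of the path, at B3LYP-D3(BJ)/def2-SVP, on that level's own geometries and harmonic frequencies, the gas ideal at 1 atm, 298.15 K. From electronic to Gibbs free energy a barrier adds three changes: zero-point energy, thermal enthalpy, and entropy times minus the temperature. This step has an electronic barrier of 84.0 kcal/mol; in free energy it stands at 79.5 kcal/mol: a correction of -4.5 kcal/mol. By itself the entropy term is -1.1 kcal/mol: on one molecule's way to the saddle point, translation and nearly all rotation stay as they were. Counted over 77 of the class's steps, the correction has a median of -3.5 kcal/mol; the middle four fifths reach from -4.7 kcal/mol to -2.2 kcal/mol; the step told here lies inside that range. Taking 3.5 kcal/mol off the electronic barrier of each of these steps gave the one in free energy to within 1.3 kcal/mol in at least four cases in five: the margin to keep. For this step the median correction gives 80.5 kcal/mol, the computed barrier 79.5 kcal/mol: a gap of 1.0 kcal/mol, inside the margin.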